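Notes to self, reading off the drawing. In the furan `Br[c:9]1o[cH:2][cH:3][cH:4]1`, C9 carries the bromine and is bonded to the ring oxygen. C2 is the other carbon on that oxygen, and it carries a hydrogen. C3 and C4 complete the ring, each with a hydrogen, C4 bonded to C9 and C3 bonded to C2. The partner is the aldehyde `C1CC1[CH:8]=[O:5]`. C8 is its carbonyl carbon, with a hydrogen and a cyclopropyl ring on it, and O5 is the carbonyl oxygen. That puts the bromine on a reacting carbon of the furan and the cyclopropyl ring on the reacting carbon of the aldehyde.

The whole change as drawn: `Br[c:9]1o[cH:2][cH:3][cH:4]1.C1CC1[CH:8]=[O:5]>>Br[C@:9]12O[C@H:2]([CH:3]=[CH:4]1)[O:5][C@H:8]2C1CC1`.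

The carbonyl group adds across the two furan carbons that flank the ring oxygen. C9-C8 forms, joining the bromine-bearing carbon to the aldehyde carbon, and C2-O5 forms, joining the aldehyde oxygen to the other flanking carbon. In the same step, C8-O5 drops to a single bond. Within the furan, C9-C4 and C3-C2 each drop to a single bond, and C4-C3 rises to a double bond. Two bonds form and none breaks.

The product `Br[C@:9]12[CH:4]=[CH:3][C@H:2]([O:5][C@H:8]1C1CC1)O2` is bicyclic, with C9 and C2 as bridgeheads. Three bridges link them: the furan oxygen alone, the alkene carbons C4 and C3, and the pair C8 and O5. Going round C9, C4, C3, C2, O5 and C8 gives a six-membered ring, spanned by the furan oxygen. The bromine ends up on bridgehead C9, which is also bonded to the furan oxygen, C4 and C8. Bridgehead C2 keeps its hydrogen and now bears two oxygens. The cyclopropyl ring stays on C8, beside its hydrogen, with C8 bonded to O5 and C9. C9, C2 and C8 are stereocentres as drawn. The six atoms C9, C8, O5, C2, C3 and C4 form the ring at the saddle point, and the approach is exo.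

This reaction's class has a card, which rests on 32 reactions of our own computing; each is, as drawn, a hetero-Diels-Alder reaction of a diene with a heterodienophile, and has a path that joins its two ends; all of them are computed here along the path that takes the exo approach, and pair a furan with an aliphatic aldehyde. Energies are electronic energies at ωB97M-V/def2-TZVP//B3LYP-D3(BJ)/def2-SVP in the gas phase; a barrier counts from the separated molecules. The card's barriers have a median of 26.4 kcal/mol; eight of ten lie between 15.7 kcal/mol and 29.3 kcal/mol. The card's test on itself: each member is left out in turn and given the median of the others; the mean absolute error is 4.7 kcal/mol, and 38% of the estimates lie within two kcal/mol. Made without this reaction, the estimate is 26.3 kcal/mol. Calculated, the barrier is 28.0 kcal/mol. Among the card's barriers this one lies inside the span that holds eight of ten. The estimate missed by 1.7 kcal/mol, too low; that is smaller than the card's mean error of 4.7 kcal/mol. At the saddle point, C9-C8 measures 1.82 Å to 1.96 Å in eight of ten of the card's reactions, 1.86 Å by the card's estimate and 1.96 Å in the calculation; C2-O5 measures 1.90 Å to 2.10 Å in eight of ten of the card's reactions, 2.01 Å by the card's estimate and 1.93 Å in the calculation. As judged by how far its bonds have changed, the saddle point is central.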